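Question: how high is the barrier for the ring closure between `C=C/C=C/C#N` and `CC(C)C=O`, and on what does the quoted number depend?

Read the groups off the structures. In the diene `N#C/[CH:3]=[CH:8]/[CH:9]=[CH2:4]` a cyano group stands on C3, while C4 is a plain methylene end. In the aldehyde `CC(C)[CH:1]=[O:2]` the carbonyl carbon C1 bears an isopropyl group and is doubly bonded to O2. C3-C1 forms and C4-O2 forms, and the reacting atoms make a ring of six atoms at an endo transition state. C8-C9 rises to a double bond, and C1-O2, C3-C8 and C4-C9 each drop to a single bond. The product is `CC(C)[C@@H]1OCC=C[C@@H]1C#N`.

The forecaster judged the two partners to be electronically mismatched. It reasoned that the cyano group should weaken the diene as a donor, and that the isopropyl group would do nothing to activate the carbonyl group. With a wide frontier-orbital gap it expected a barrier above that of an all-carbon cycloaddition. For the reaction energy the forecaster reasoned that a strong carbonyl pi bond is given up, so the driving force should be weaker than in an all-carbon case. It still expected energy to be released.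

For the energies that come now, the level is ωB97M-V/def2-TZVP//B3LYP-D3(BJ)/def2-SVP in the gas phase and the energies are given in electronic energy, unless something else is named; a barrier is counted from the separated molecules. On this convention the saddle point stands for a 26.2 kcal/mol barrier in electronic energy above the separated molecules at ωB97M-V/def2-TZVP//B3LYP-D3(BJ)/def2-SVP in the gas phase. The blind forecast of 31.0 kcal/mol for the barrier in electronic energy above the separated molecules at ωB97M-V/def2-TZVP//B3LYP-D3(BJ)/def2-SVP in the gas phase lies 4.8 kcal/mol over the calculated value. Ring closure itself comes with a reaction energy in electronic energy between the separate, relaxed molecules of the two sides at ωB97M-V/def2-TZVP//B3LYP-D3(BJ)/def2-SVP in the gas phase that comes to -24.5 kcal/mol. As for that quantity, the blind forecast of -14.0 kcal/mol for the reaction energy in electronic energy between the separate, relaxed molecules of the two sides at ωB97M-V/def2-TZVP//B3LYP-D3(BJ)/def2-SVP in the gas phase lies 10.5 kcal/mol over the calculated value.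

Now the starting point of the count. The two partners can meet in a complex, and from there the calculation finds a 29.5 kcal/mol barrier in electronic energy above the complex of the two partners at ωB97M-V/def2-TZVP//B3LYP-D3(BJ)/def2-SVP in the gas phase. At the level of the geometry, counted from the complex of the two partners the barrier in electronic energy at B3LYP-D3(BJ)/def2-SVP in the gas phase is 4.6 kcal/mol higher than counted from the separated molecules. One caution: in a basis of this size each partner borrows the other's basis functions once the two are close, which lowers the complex and the transition state by a few kcal/mol against the separated molecules (basis-set superposition).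

Finally the level of theory, on unchanged geometries: the barrier in electronic energy above the separated molecules in the gas phase, always with the saddle point and the minima on both sides as optimised at B3LYP-D3(BJ)/def2-SVP, comes to 21.7 kcal/mol at B3LYP-D3(BJ)/def2-SVP, 25.4 kcal/mol at B3LYP-D3(BJ)/def2-TZVP, 25.6 kcal/mol at M06-2X/def2-TZVP and 26.2 kcal/mol at ωB97M-V/def2-TZVP. For one of them, set against B3LYP-D3(BJ)/def2-SVP, B3LYP-D3(BJ)/def2-TZVP//B3LYP-D3(BJ)/def2-SVP raises the barrier, counted from the separated molecules, by 3.8 kcal/mol, both in electronic energy in the gas phase. For another functional, set against B3LYP-D3(BJ)/def2-SVP, M06-2X/def2-TZVP//B3LYP-D3(BJ)/def2-SVP raises the barrier, counted from the separated molecules, by 4.0 kcal/mol, both in electronic energy in the gas phase.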